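In `[CH:1]#[N+:2][CH2-:9].CC[C:3]#[C:6]C>>CC[C:3]1=[C:6](C)[CH:1]=[N:2][CH2:9]1`, C1 carries a single hydrogen and C9 two hydrogens, while C3 bears an ethyl group and C6 a methyl group. The step drawn here, read from left to right, is a 1,3-dipolar cycloaddition of a nitrile ylide to an alkyne.

What are the two molecules on the left? `[CH:1]#[N+:2][CH2-:9]` is the ylide, a chain of three heavy atoms: C1 is triply bonded to N2, and N2 is singly bonded to C9, with a formal positive charge on N2 and a formal negative charge on C9. `C[C:6]#[C:3]CC` is the alkyne, with its triple bond between C3 and C6.

What stands on the right? `CCC1=C(C)C=NC1` is one neutral molecule, a five-membered ring of four carbons and one nitrogen.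

Which bonds are new? Two bonds form: C1-C6 and C9-C3.

Which bonds are gone? No pair of bonded atoms comes apart. C6-C3 is drawn as a double bond in the product, and N2 is doubly bonded to C1.

Reaction energies are differences between the separate, relaxed molecules of the two sides; the geometries come from B3LYP-D3(BJ)/def2-SVP and stay the same at both levels; electronic energies in the gas phase are used throughout.

At M06-2X/def2-TZVP this step's reaction energy is -87.7 kcal/mol; at ωB97M-V/def2-TZVP it is -92.7 kcal/mol; that is a shift of -5.0 kcal/mol.

Over 296 counted steps of this class, the shift has a median of -4.8 kcal/mol, eight of ten from -5.7 kcal/mol to -4.2 kcal/mol; among those counted, this step lies inside that span.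

On a further step of the class, the estimate of the reaction energy at ωB97M-V/def2-TZVP is the value at M06-2X/def2-TZVP less 4.8 kcal/mol; the margin is 0.9 kcal/mol, that span's farthest reach from its median; that margin is on the change of level alone.

For this step the rule yields -87.7 kcal/mol less 4.8 kcal/mol, that is -92.5 kcal/mol; the value computed at ωB97M-V/def2-TZVP is -92.7 kcal/mol; the difference, 0.2 kcal/mol, is inside the margin.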